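`Cl[C:7]#[N+:3][N-:4]c1ccccc1.CC(=O)[C:1]#[CH:8]`

The ring to watch holds five atoms, C7, N3, N4, C1 and C8, in `Cl[C:7]#[N+:3][N-:4]c1ccccc1.CC(=O)[C:1]#[CH:8]>>CC(=O)[c:1]1[n:4](-c2ccccc2)[n:3][c:7](Cl)[cH:8]1`. Note to self: keep track of where each of the five comes from. Three of them belong to the chlorine-bearing molecule, an open chain of C7, N3 and N4. In that chain C7 carries the chlorine and is triple-bonded to N3, N3 has the formal plus charge and bears no substituent, and N4 has the formal minus charge and carries a phenyl group. The other two belong to a methyl ketone with a carbon-carbon triple bond between C1 and C8. C8 is the end carbon of that triple bond and bears one hydrogen. C1 is the inner carbon and bears the acetyl group, whose carbonyl carbon is directly attached to it. Two bonds form between the molecules. C7-C8 forms, joining the chlorine-bearing carbon to the hydrogen-bearing end of the triple bond. N4-C1 forms, joining the phenyl-bearing nitrogen to the acetyl-bearing carbon. The triple bonds C7-N3 and C8-C1 both end up as bonds of the new ring. What is new in the product is a neutral ring of five atoms with its two nitrogens side by side.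

This reaction's class has a card (a summary in numbers, counted over reactions of one class), which rests on 30 reactions of our own computing; each is, as drawn, a 1,3-dipolar cycloaddition of a nitrile imine to an alkyne; they all pair a nitrile imine with a terminal alkyne; of each the card counts the path that bonds the substituted carbon of the alkyne to the nitrogen end of the dipole. All energies here are electronic, at ωB97M-V/def2-TZVP//B3LYP-D3(BJ)/def2-SVP in the gas phase, and a barrier is measured from the separated molecules. The card's barriers: median 6.0 kcal/mol; eight in ten from 1.4 kcal/mol to 8.8 kcal/mol. The card's test on itself: each member is left out in turn and given the median of the others; the mean absolute error is 2.5 kcal/mol, and 47% of the estimates lie within two kcal/mol. The card's estimate for this reaction, made without it, comes to 6.0 kcal/mol. Calculated, this reaction's barrier is -0.1 kcal/mol. Counted from the separated molecules this barrier is negative: the two first bind to a complex, and the saddle point still lies below where they started. This barrier lies under the lower end of the span in which eight of ten of the card's barriers lie. Estimate and calculation lie 6.1 kcal/mol apart, the estimate too high; on the mean the card errs by 2.5 kcal/mol, so this miss is the larger. At the saddle point, in eight of ten of the card's reactions C7-C8 measures between 2.24 Å and 2.35 Å; the card's estimate is 2.29 Å, the calculated length 2.36 Å; in eight of ten of the card's reactions N4-C1 measures between 2.45 Å and 2.70 Å; the card's estimate is 2.61 Å, the calculated length 2.72 Å.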